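How far along its path does the saddle point of this step lie, and does the step go with its class?

Start at the reactant end of the path, where no bond has started to change, and read the molecule that stands there: `c1ccc(C[C@H:7]2[CH:4]=[CH:1][CH2:2]2)cc1`. Beside a phenyl ring it holds a ring of four carbon atoms, and that ring contains one carbon-carbon double bond. Walk round it by the labels. C7 is singly bonded to C4, C4 is doubly bonded to C1, C1 is singly bonded to C2, and C2 is singly bonded back to C7. At the other end of the path stands `c1ccc(C/[CH:7]=[CH:4]/[CH:1]=[CH2:2])cc1`, an open chain of carbons attached to the same phenyl ring. As drawn, from left to right, this step is an electrocyclic ring opening of a cyclobutene.

Now set the two drawings side by side, bond by bond. C7-C2 breaks. C7-C4 rises to a double bond. C1-C2 rises to a double bond. C4-C1 drops to a single bond. No bond forms between atoms that were apart in the reactant: the four labelled carbons stay linked in one line, C7 to C4 to C1 to C2, and the two ends of that line, C7 and C2, are the atoms that part company.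

What do these atoms carry? C7 bears one hydrogen and a benzyl group, a methylene that links it to the phenyl ring, and in the reactant it is a stereocentre as drawn. C2 is a methylene in the reactant, with two hydrogens and no other group. C4 and C1 each bear one hydrogen. The benzyl group is the one substituent on the four reacting atoms, and it stands on C7, one of the two atoms of the bond that breaks, while C2, the other atom of that bond, has none. The phenyl ring stands one carbon away from C7, and none of its bonds changes as drawn.

In the product the same groups stay on the same atoms. C7 carries its hydrogen and the benzyl group, and the double bond between C7 and C4 is drawn trans. C2 is the terminal methylene of the chain, and C4-C1 stands between the two double bonds.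

How far a bond has come means the share that it has made of its change in Wiberg bond order between the path's two ends; energies are electronic, at B3LYP-D3(BJ)/def2-SVP, in the gas phase, counted from the minimum at the reactant end of the path. This step's barrier is 33.1 kcal/mol and its reaction energy -9.8 kcal/mol. The saddle point in numbers: C7-C2 2.15 Å (bond order 0.60). The breaking bond has come 43% of its way at the saddle point; the 210 steps of its class computed alike show a median of 45%, eight of ten between 41% and 49%: this step lies inside that span. Cut in two at their median reaction energy, -9.5 kcal/mol, these steps part so: the more downhill half has its saddle points at a median of 46%, the other half at 43%: 3 points apart, the more downhill half the further along, but step by step no tie bears it out (a correlation of +0.08 between reaction energy and progress): in this class the two halves do not part clearly; this step is of the more downhill half. Beside two other classes computed alike, from the most downhill on, each with its median reaction energy and the median of how far the bonds have come at its saddle points: a 1,3-dipolar cycloaddition of a nitrile oxide to an alkyne, 118 steps: -76.2 kcal/mol, 18%; a 1,3-dipolar cycloaddition of a diazo compound to an alkene, 657 steps: -23.3 kcal/mol, 34%; this step's class, 210 steps: -9.5 kcal/mol, 45%. Eight of ten or more of the steps of this step's class keep within 4 points of its median; allow for as much on a next step of the class. At the more reliable ωB97M-V/def2-TZVP the median reaction energy for the 1,3-dipolar cycloaddition of a diazo compound to an alkene would be about -31 kcal/mol in place of -23.3 kcal/mol.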